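`Cl[C:1]([CH:9]=[CH2:4])=[CH2:6].O=C1C=CC(=O)[CH:2]=[C:5]1Br>>O=C1C=CC(=O)[C@H:2]2[CH2:6][C:1](Cl)=[CH:9][CH2:4][C@@:5]12Br`

`F[C:1]([CH:9]=[CH2:4])=[CH2:6].O=C1C=CC(=O)[CH:2]=[C:5]1Br>>O=C1C=CC(=O)[C@H:2]2[CH2:6][C:1](F)=[CH:9][CH2:4][C@@:5]12Br`

The two reactions drawn here belong to one class: read from left to right, each is a Diels-Alder reaction.

What stays the same in the chloro member and the fluoro member is the dienophile, a para-benzoquinone: a six-membered carbon ring with two carbonyl groups, in which the reacting double bond C5-C2 carries a bromine atom on C5 and a hydrogen atom on C2. Each member joins this molecule to a substituted butadiene, whose four-carbon chain runs C6, C1, C9, C4. In both reactions C4-C5 forms and C6-C2 forms. No bond breaks as drawn: C5-C2 drops to a single bond, C1-C6 drops to a single bond, C4-C9 drops to a single bond and C9-C1 rises to a double bond. The one group that is changed sits on C1, an inner carbon of the diene: a chlorine atom in the chloro member, a fluorine atom in the fluoro member. C1 forms no new bond to the dienophile and stands next to C6, which does. Each product is bicyclic: a new six-membered ring of C2, C6, C1, C9, C4 and C5 shares one edge with the original ring. The halogen stays on C1, a carbon of the new ring's one double bond, and the bromine atom stays on the ring-fusion carbon C5. The original ring keeps both carbonyl groups and its other double bond.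

The zero of both barriers is the separated molecules; electronic energy and the level B3LYP-D3(BJ)/def2-SVP apply to every barrier here; no structure is optimised anew in the solvent model: the geometries are the gas-phase ones; a gap is called only where it is larger than 1.0 kcal/mol. The barriers in the gas phase are 11.1 kcal/mol for the chloro member and 12.3 kcal/mol for the fluoro member: the chloro member has the lower barrier, by 1.2 kcal/mol. In a conductor-like polarizable continuum model of acetonitrile the calculation gives 10.0 kcal/mol for the chloro member and 10.9 kcal/mol for the fluoro member; at 0.9 kcal/mol apart the two are too close to call. Set against the gas phase, the conductor-like model of acetonitrile moves the chloro member's barrier by -1.1 kcal/mol and the fluoro member's by -1.4 kcal/mol; the fluoro member's barrier less the chloro member's makes a gap of +1.2 kcal/mol before the change and of +0.9 kcal/mol after, a move of 0.3 kcal/mol. Taking the counted pairs of the class together, 3,459 pairs of 3,704 reactions, the median size of a barrier's move is 0.8 kcal/mol, that of a gap's move 0.4 kcal/mol; 1.0 kcal/mol or less is the move of eight gaps in ten; 2,014 of the pairs have a gap that is called in the gas phase: in the conductor-like model of acetonitrile the order is kept in 1,714 of these, turned round in 3 and too close to call in 297; the count takes in this pair too. Should a further pair of this class come up, what the gap is in the gas phase serves as the estimate in the conductor-like model of acetonitrile, and eight of ten stay within 1.0 kcal/mol of that; a single barrier is another matter: its median move, 0.8 kcal/mol, is at least twice the gap's, 0.4 kcal/mol; these numbers are on the change of medium alone, not on how true the continuum model is. The gap of this pair moves by 0.3 kcal/mol, which lies within the 1.0 kcal/mol that covers eight cases of ten; the order of the two is called in the gas phase and too close to call in the conductor-like model of acetonitrile.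

How often such an estimate holds was counted on some computed cases of the class; for further cases it may hold less often.

The members are compared by their exo transition states, and the endo ones are left out.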